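The bonds to be made and broken carry the atom labels of the reaction `N/[C:8](O)=[C:6](\N)N[CH:9]=O>>N[C@@H:8](O)[C@:6]1(N)N[C:9]1=O`. What changes in this step is this: a carbon-carbon bond forms, a carbon-hydrogen bond forms, a carbon-hydrogen bond breaks and a carbon-carbon double bond becomes a single bond; the class of this step holds steps that start from one molecule, taken from a public data set and computed anew, that share one pattern of such changes with it. The class takes in which changing bonds share an atom and leaves out all else in a structure; in size the members go up to 9 non-hydrogen atoms. In the reactant, an open chain, C8 and C6 are joined by the one carbon-carbon double bond. C8 carries an amino group and a hydroxyl group. C6 carries another amino group and a nitrogen atom, and that nitrogen bears a formyl group. The formyl carbon is C9, which holds a doubly bonded oxygen and the hydrogen H9. C6 and C9 are linked through the nitrogen alone in the reactant. Between these atoms, C6-C9 and C8-H9 form, C9-H9 breaks, and C8-C6 drops to a single bond. At the saddle point the reacting atoms form a ring of four atoms. The product holds a new ring of three atoms: C6, the nitrogen and the carbonyl carbon C9. C9 now bears no hydrogen, C8 bears the former H9 beside its amino and hydroxyl groups, and C6 bears C8 and its amino group outside the ring. Both C8 and C6 are drawn as stereocentres. Both barriers are electronic energies in the gas phase, counted from the minimum at the reactant end of the path, on geometries from B3LYP-D3(BJ)/def2-SVP. -1.1 kcal/mol: by so much this step's barrier moves from M06-2X/def2-TZVP, 91.7 kcal/mol, to ωB97M-V/def2-TZVP, 90.6 kcal/mol. Over 53 steps of the class, computed alike, that change has a median of -0.5 kcal/mol; its middle eight tenths run from -2.0 kcal/mol to +0.8 kcal/mol: this step lies inside that span. A small median move, -0.5 kcal/mol: the allowance is what to mind; for a next step computed alike expect the barrier at ωB97M-V/def2-TZVP within 1.5 kcal/mol of its barrier at M06-2X/def2-TZVP plus the class's median: of the steps counted, eight of ten or more bear that out. This step itself: 91.7 kcal/mol at M06-2X/def2-TZVP against 90.6 kcal/mol at ωB97M-V/def2-TZVP, 1.1 kcal/mol apart; with the median added 91.2 kcal/mol, 0.6 kcal/mol apart: within the allowance. The 53 steps counted include this step.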